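`CS/[CH:2]=[CH:9]/[C:8](C)=[CH2:7].NC(=O)[CH:5]=[CH2:6]`

Reading the drawing: the methylthio group sits on C2, a methyl group sits on C8, and C7 is a methylene end. In the partner the carbamoyl group sits on C5, and C6 is the methylene end. The whole step: `CS/[CH:2]=[CH:9]/[C:8](C)=[CH2:7].NC(=O)[CH:5]=[CH2:6]>>CS[C@@H:2]1[CH:9]=[C:8](C)[CH2:7][CH2:6][C@@H:5]1C(N)=O`.

The step drawn here, read from left to right, is a Diels-Alder reaction.

C7-C6 and C2-C5 are the new bonds, and the ring closes. C8-C9 rises to a double bond. C7-C8, C9-C2 and C6-C5 drop to single bonds. The transition state here is endo, with the carbamoyl group as reference, and s-cis at the carbonyl group on C5.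

How high should the climb be? The forecaster reasoned that the sulfur group was only a moderate donor. It also judged the amide partner a weaker dienophile than an aldehyde or an ester. The barrier should then sit somewhat above the most activated cases. For the overall energy, the forecaster reasoned that trading two pi bonds for two sigma bonds would release a lot. It thought the trisubstituted alkene and the retained amide conjugation would add to that. It also judged that the adjacent methylthio and amide groups would count slightly against it.

Now the energies. Unless something else is named, barriers are counted from the separated molecules and given in electronic energy, in the gas phase, at ωB97M-V/def2-TZVP//B3LYP-D3(BJ)/def2-SVP. The calculation gives a 13.3 kcal/mol barrier above the separated molecules, in electronic energy at ωB97M-V/def2-TZVP//B3LYP-D3(BJ)/def2-SVP in the gas phase. The blind forecast of 19.5 kcal/mol for the barrier in electronic energy above the separated molecules at ωB97M-V/def2-TZVP//B3LYP-D3(BJ)/def2-SVP in the gas phase lies 6.2 kcal/mol over the calculated value.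

The second starting point is the complex that the two partners form. Its count gives a 19.5 kcal/mol barrier above the complex of the two partners, in electronic energy at ωB97M-V/def2-TZVP//B3LYP-D3(BJ)/def2-SVP in the gas phase. How far apart do the two zeros lie? Counted from the complex of the two partners the barrier in electronic energy at B3LYP-D3(BJ)/def2-SVP in the gas phase is 9.1 kcal/mol higher than counted from the separated molecules. The depth of the complex is no sharp number here: in a double-zeta basis close partners borrow each other's basis functions, and that lowers both the complex and the transition state by a few kcal/mol against the separated molecules.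

Next, the levels, all on one geometry. In short, one set of structures, the saddle point and the minima on both sides as optimised at B3LYP-D3(BJ)/def2-SVP, gives a barrier in electronic energy above the separated molecules in the gas phase of 4.8 kcal/mol at B3LYP-D3(BJ)/def2-SVP, 9.5 kcal/mol at ωB97X-D/def2-SVP, 14.1 kcal/mol at ωB97X-D/def2-TZVP and 13.3 kcal/mol at ωB97M-V/def2-TZVP. Set against the geometry's own level, going from B3LYP-D3(BJ)/def2-SVP to ωB97X-D/def2-SVP//B3LYP-D3(BJ)/def2-SVP, in electronic energy in the gas phase, raises the barrier, counted from the separated molecules, by 4.7 kcal/mol. On the same footing, going from B3LYP-D3(BJ)/def2-SVP to ωB97X-D/def2-TZVP//B3LYP-D3(BJ)/def2-SVP, in electronic energy in the gas phase, raises the barrier, counted from the separated molecules, by 9.3 kcal/mol.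

Last come the continuum media, one solvent at a time. Going from the gas phase to a conductor-like polarizable continuum model of acetonitrile at B3LYP-D3(BJ)/def2-SVP, in electronic energy, raises the barrier, counted from the separated molecules, by 2.7 kcal/mol, and going from the gas phase to the SMD (solvation model based on density) continuum model of acetonitrile at B3LYP-D3(BJ)/def2-SVP, in electronic energy, raises the barrier, counted from the separated molecules, by 2.4 kcal/mol. The second solvent gets two models too: going from the gas phase to a conductor-like polarizable continuum model of toluene at B3LYP-D3(BJ)/def2-SVP, in electronic energy, raises the barrier, counted from the separated molecules, by 1.5 kcal/mol, and going from the gas phase to the SMD (solvation model based on density) continuum model of toluene at B3LYP-D3(BJ)/def2-SVP, in electronic energy, raises the barrier, counted from the separated molecules, by 1.6 kcal/mol.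

Where does the step lead? The path closes with a reaction energy that comes to -30.6 kcal/mol between the minima at the two ends of the path, in electronic energy at B3LYP-D3(BJ)/def2-SVP in the gas phase. The step also has a reaction energy that comes to -33.5 kcal/mol between the minima at the two ends of the path, in electronic energy at ωB97M-V/def2-TZVP//B3LYP-D3(BJ)/def2-SVP in the gas phase. The two sides show a reaction energy that comes to -46.7 kcal/mol between the separate, relaxed molecules of the two sides, in electronic energy at ωB97M-V/def2-TZVP//B3LYP-D3(BJ)/def2-SVP in the gas phase. The blind forecast of -36.0 kcal/mol for the reaction energy in electronic energy between the separate, relaxed molecules of the two sides at ωB97M-V/def2-TZVP//B3LYP-D3(BJ)/def2-SVP in the gas phase lies 10.7 kcal/mol over the calculated value.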